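`Brc1ccc(/[CH:4]=[CH:6]/[CH2:1][B:5]2OCCO2)cc1>>Brc1ccc([C@H:4]([CH:6]=[CH2:1])[B:5]2OCCO2)cc1`

`Clc1ccc(/[CH:4]=[CH:6]/[CH2:1][B:5]2OCCO2)cc1>>Clc1ccc([C@H:4]([CH:6]=[CH2:1])[B:5]2OCCO2)cc1`

One class holds both reactions shown: taken from left to right as drawn, either one is a 1,3-borotropic shift of an allylboron compound.

The 4-bromophenyl member and the 4-chlorophenyl member share one skeleton: a chain of three carbons, C1, C6 and C4, an aryl ring on C4, and a boron atom, B5, held in a five-membered ring with two oxygens and two carbons. The left-hand side of each reaction is the linear compound, with the aryl ring at one end of the chain and boron at the other. The right-hand side is its branched isomer. There, C4 carries the aryl ring, boron, one hydrogen and C6, and is drawn with one defined configuration, while the chain ends in a terminal alkene. In both members the new bond is B5-C4, and B5-C1 is lost. C1-C6 rises to a double bond, and C6-C4 drops to a single bond.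

The one group that differs is the aryl group on C4: the 4-bromophenyl member carries a 4-bromophenyl group there, the 4-chlorophenyl member a 4-chlorophenyl group. C4 is an atom whose bonds change, so the group stands on a reacting atom on each side. Within that group the difference is the halogen, bromine in one member and chlorine in the other, on the ring carbon opposite the one bonded to C4.

For both members the reaction energy is taken between the reactant and the product, each at its lowest located minimum, right-hand side less left-hand side; what is compared throughout is the reaction energy at B3LYP-D3(BJ)/def2-SVP in the gas phase; reactants and products keep the structures optimised at B3LYP-D3(BJ)/def2-SVP, where their harmonic frequencies are computed as well; a difference of 1.0 kcal/mol or less is too close to call; above that, the lower reaction energy is the more negative or less positive one; each free energy is that of ideal gases at 1 atm and 298.15 K.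

The 4-bromophenyl member has a reaction energy of 6.1 kcal/mol in electronic energy, the 4-chlorophenyl member one of 6.1 kcal/mol: to the tenth the two values agree, too close to call.

In free energy the reaction energy of the 4-bromophenyl member is 5.7 kcal/mol and that of the 4-chlorophenyl member 7.9 kcal/mol: a difference of 2.2 kcal/mol, and the 4-bromophenyl member lies lower.

Run the 4-chlorophenyl member's reaction forwards and the 4-bromophenyl member's backwards, on paper: the energy of that exchange is the 4-chlorophenyl member's reaction energy less the 4-bromophenyl member's.

The 4-bromophenyl member's reaction energy shifts by -0.4 kcal/mol between electronic energy and free energy; the 4-chlorophenyl member's shifts by +1.8 kcal/mol; that takes the difference from 0.0 kcal/mol to +2.2 kcal/mol: a change of 2.2 kcal/mol.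

From 89 reactions of this class 88 pairs were formed and counted: the median sizes are 0.7 kcal/mol for the shift of a reaction energy and 1.5 kcal/mol for the change of a difference; in eight pairs out of ten the change stays at 2.0 kcal/mol or less; 69 pairs can be ranked in electronic energy, and in free energy the ranking is unchanged in 63, reversed in none and lost, as too close, in 6; the pairs counted for the class include this pair.

For a pair of the class that was not counted, carry the difference in electronic energy over unchanged; eight times out of ten the difference in free energy lies within 2.0 kcal/mol of that; the lower member stays the lower in 63 of 69 pairs that can be ranked; in this class one reaction energy alone shifts no more than a difference changes: 0.7 kcal/mol against 1.5 kcal/mol in the median; the accuracy of the harmonic treatment is not what these counts test.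

Held against that rule, this pair's difference changes by 2.2 kcal/mol, outside the rule's 2.0 kcal/mol; the call is too close in electronic energy; in free energy the lower reaction energy belongs to the 4-bromophenyl member.

How often such an estimate holds was counted on some computed cases of the class; for further cases it may hold less often.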